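What bonds change when nitrous oxide adds to this alkyne, and what margin goes with the number for the step?

Let us start from the drawing, `[N-:5]=[N+:6]=[O:4].Fc1cc(F)cc(C[C:3]#[CH:2])c1>>Fc1cc(F)cc(C[c:3]2[n:5][n:6][o:4][cH:2]2)c1`, and look at the groups on and next to the reacting atoms.

As drawn, from left to right, this step is a 1,3-dipolar cycloaddition of nitrous oxide to an alkyne.

C2 is the end carbon of the alkyne and carries one hydrogen. C3, the inner alkyne carbon, carries a methylene group, and that methylene links it to a benzene ring with two fluorine atoms, each meta to the methylene. Nitrous oxide is a chain of three atoms: N5 at one end with a formal negative charge, N6 in the middle with a formal positive charge, and O4 at the other end. Neither N5 nor O4 carries any further group.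

The product is one molecule, an oxadiazole, with a five-membered ring of one oxygen, two nitrogens and two carbons, and no formal charge on any atom. The new bonds are O4-C2 and N5-C3. No atom leaves either partner. O4-N6, a double bond in nitrous oxide, drops to a single bond. C2-C3, a triple bond in the alkyne, is a ring bond of the oxadiazole.

Only the level of the energy changes: the geometries are those of B3LYP-D3(BJ)/def2-SVP; the energies are electronic, in the gas phase; by reaction energy is meant the difference between the separate, relaxed molecules of the two sides. From B3LYP-D3(BJ)/def2-SVP to B3LYP-D3(BJ)/def2-TZVP this step's reaction energy goes from -44.7 kcal/mol to -39.3 kcal/mol; that is a shift of +5.4 kcal/mol. For this class (56 counted steps), shifts run from +5.3 kcal/mol to +6.7 kcal/mol in eight cases of ten, with a median of +5.8 kcal/mol; this step, one of those counted, lies inside that span. For a further step in this class, the reaction energy at B3LYP-D3(BJ)/def2-TZVP is estimated as the one at B3LYP-D3(BJ)/def2-SVP plus 5.8 kcal/mol, allowing 0.9 kcal/mol, as far as that span reaches from the median; what the margin covers is the shift's spread among the counted steps, not the error of either level. This step by the rule: -44.7 kcal/mol plus 5.8 kcal/mol comes to -38.9 kcal/mol, where B3LYP-D3(BJ)/def2-TZVP gives -39.3 kcal/mol; the difference, 0.4 kcal/mol, is inside the margin.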